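How high is the barrier for this step, and what does its transition state look like, set against what someone could foresee from the structures alone?

Begin with what the forecaster could see and what it could not. It had the two structures, the bonds that change, the level and the medium, and it had no number from the calculation. This is the step it had before it: `COC[C:6]1=[CH:10]CCC1.C[C:1](=[O:8])[O:2][OH:5]>>COC[C@:6]12CCC[C@H:10]1[O:5]2.C[C:1]([OH:8])=[O:2]`. The step drawn here, read from left to right, is an epoxidation of an alkene by a peracid (the Prilezhaev reaction). Partner A is `COC[C:6]1=[CH:10]CCC1`, which bears C6 and C10, and partner B is `C[C:1](=[O:8])[O:2][OH:5]`, which bears C1, O2, O5, H5 and O8.

Read the drawing slowly. C6 and C10 are the two ends of the double bond in a five-membered ring, and C6 also carries the methoxymethyl group. In the other molecule, O5 is the outer oxygen of the peroxide link and carries H5, O2 is joined to C1, and O8 is the carbonyl oxygen on C1. On the right-hand side, O5 is bonded to both C6 and C10. O5-O2 and O5-H5 break, and H5-O8 forms. C6-C10 drops to a single bond, C1-O8 drops to a single bond, and O2-C1 rises to a double bond.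

Now follow the forecaster's thinking. The forecaster reasoned that the alkyl groups on the double bond should raise its nucleophilicity and bring the barrier above the complex of the two partners down. The forecaster thought that the ether oxygen should blunt this slightly. The forecaster argued that C6 should be the better carbon to stabilise developing positive character, and it expected the forming C6-O5 bond to stay long at the transition state. The forecaster expected the proton transfer to lag, with H5 still essentially on O5 and H5-O8 still an open contact. The forecaster concluded that long forming carbon-oxygen bonds and an unfinished proton transfer should mark an early transition state.

Now take the calculation, one question at a time. The path runs in one stage, and the saddle point carries a single imaginary frequency of 379i cm-1. Start with the carbon that bears the methoxymethyl group, where the optimised structure has C6-O5 at 2.15 Å at the transition state. The forecast of 2.10 Å for C6-O5 is 0.05 Å shorter than the calculated value and counts as a hit. At the ring carbon across the double bond, the same structure has C10-O5 at 2.16 Å.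

Turn next to the peroxide link, where the path has O5-O2 at 1.43 Å at the reactant end of the path and then O5-O2 at 1.82 Å at the transition state. The bond from O5 to its hydrogen shows O5-H5 at 0.99 Å at the reactant end of the path and then O5-H5 at 1.00 Å at the transition state. Between the hydrogen and the carbonyl oxygen, the saddle point has H5-O8 at 1.67 Å. The forecast of 1.50 Å for H5-O8 is 0.17 Å shorter than the calculated value.

Lengths alone leave open how far each bond has travelled, and a yardstick is needed for that: the charges are IAO charges and the bond orders are of Wiberg's kind, in the IAO basis, at B3LYP-D3(BJ)/def2-SVP. At the two carbons, the bond order of C6-O5 at the transition state, 0.24, and that of C10-O5, 0.26, are about the same. On the oxygen that gives up its bonds, the bond order of O5-H5 at the transition state, 0.73, is larger than that of O5-O2, 0.53. Expressed as progress, C6-O5 stands at 27% of its change in bond order at the transition state, and C10-O5 stands at 29% of its change in bond order. For the peroxide link, O5-O2 stands at 45% of its change in bond order. For the hydrogen, H5-O8 stands at 11% of its change in bond order, and O5-H5 stands at 7% of its change in bond order. The several forming and breaking bonds have made 24% of their change in bond order on average. The blind forecast that the transition state would be early holds: this is an early transition state.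

The sequence deserves a look of its own. Along the path C10-O5 and C6-O5 change together, and along the path H5-O8 and O5-H5 change together. Along the path O5-O2 changes before H5-O8. The motion at the saddle point tells a matching part of this: of the stretching of the several forming and breaking bonds in the imaginary mode, O5-O2 makes up 34%, and of the stretching of the several forming and breaking bonds in the imaginary mode, O5-H5 makes up 0%. The charge on the departing oxygen can be read along the path as well, with -0.15 e on O2 at the reactant end of the path and then -0.34 e on O2 at the transition state.

That leaves the energies, the part of your question still open. The level is ωB97X-D/def2-TZVP//B3LYP-D3(BJ)/def2-SVP in the gas phase, the energies are given in free energy (low modes after Grimme, 1 M) and a barrier is counted from the complex of the two partners, unless something else is named. The orbitals of the two partners come before any energy of the step: the gap from the HOMO of partner A to the LUMO of partner B at B3LYP-D3(BJ)/def2-SVP, 6.0 eV, is smaller than the gap from the HOMO of partner B to the LUMO of partner A at B3LYP-D3(BJ)/def2-SVP, 8.3 eV. Now split the climb into what each partner pays and what the pair gets back. The 2.1 kcal/mol of electronic energy to distort partner A, the 24.7 kcal/mol of electronic energy to distort partner B and the electronic interaction energy of -20.5 kcal/mol between them add up to the barrier of 6.3 kcal/mol in electronic energy above the separated molecules at B3LYP-D3(BJ)/def2-SVP in the gas phase. For the whole step the calculation arrives at a reaction energy of -57.6 kcal/mol at ωB97X-D/def2-TZVP//B3LYP-D3(BJ)/def2-SVP in the gas phase, in free energy (low modes after Grimme, 1 M), between the minima at the two ends of the path. Finally, the height you asked about comes out as a barrier of 22.8 kcal/mol at ωB97X-D/def2-TZVP//B3LYP-D3(BJ)/def2-SVP in the gas phase, in free energy (low modes after Grimme, 1 M), above the complex of the two partners. The blind forecast of 16.0 kcal/mol for the barrier in free energy (low modes after Grimme, 1 M) above the complex of the two partners at ωB97X-D/def2-TZVP//B3LYP-D3(BJ)/def2-SVP in the gas phase lies 6.8 kcal/mol under the calculated value.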